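A: The forecaster could see the structures, the bonds that change, the level and the medium. It could see no number of the calculation: no energy, no length, no bond order. The step as drawn is `COC[C:7]1=[C:6](C#N)[C@H:3]2O[C@@H:8]1[CH:1]=[CH:9]2>>COC[C:7]#[C:6]C#N.o1[cH:3][cH:9][cH:1][cH:8]1`.

B: Read the left side for me before we name anything.

A: C6 and C7 are joined by a double bond. C6 carries the cyano group and C7 carries the methoxymethyl group. C3 and C8 are the bridgeheads, and the oxygen links them. C9 and C1 form a second double bond between the bridgeheads. On the right stand the open chain with its cyano group and the furan. The bonds that break are C3-C6 and C8-C7.

B: And the name of the step?

A: The step drawn here, read from left to right, is a retro-Diels-Alder loss of an alkyne from a 7-oxanorbornadiene to a furan.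

B: What would somebody make of the two breaking bonds from that drawing alone?

A: The forecaster reasoned that the cyano group on C6 would polarize the alkene. It expected C7 to be the carbon that bonds sooner in the forward cycloaddition. In reverse, C3-C6 should then be the longer bond at the transition state. C8-C7 beside the methoxymethyl group should stay the shorter of the two. Both bonds should still be substantially stretched.

B: What did it reason about the height of the barrier?

A: The forecaster argued that the bridging oxygen would weaken the bridgehead bonds. It pictured the furan ring as partly developed at the transition state. It also expected the cyano group to stabilize the developing charge separation. The forecaster inferred its figure for the barrier from those three points.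

B: And the overall look of the transition state?

A: The forecaster judged it central because bond lengthening and furan formation would both be partly developed.

B: Now the calculation. Where do the two bonds start?

A: The path opens with a C3-C6 distance of 1.57 Å at the reactant end of the path and a C8-C7 distance of 1.55 Å.

B: Take the bond beside the cyano carbon next.

A: The computed structure at the saddle has a C3-C6 distance of 2.31 Å at the transition state. The forecast of 2.25 Å for C3-C6 was 0.06 Å too short, which counts as a hit.

B: And the bond beside the methoxymethyl group?

A: For that one the calculation has a C8-C7 distance of 2.00 Å. The forecast of 2.12 Å for C8-C7 was 0.12 Å too long, which counts as a hit. Set side by side, C3-C6 at the transition state, 2.31 Å, is longer than C8-C7, 2.00 Å.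

B: Distances are one measure. Give me the bond orders as well.

A: The charges are IAO charges and the bond orders are of Wiberg's kind, in the IAO basis, at B3LYP-D3(BJ)/def2-SVP. The two breaking bonds stand at C3-C6 with a bond order of 0.30 at the transition state and C8-C7 with a bond order of 0.47. Around the ring that leaves as furan, the calculation gives C3-C9 with a bond order of 1.33, C1-C8 with a bond order of 1.26 and C9-C1 with a bond order of 1.55. Between the two alkene carbons lies C7-C6 with a bond order of 2.20.

B: How far along does that put the two breaking bonds?

A: C3-C6 has made 68% of its change in bond order, and C8-C7 has made 51% of its change in bond order. On average the two breaking bonds stand at 59% of their change in bond order. The blind forecast that the transition state would be central holds: this is a central transition state. Along the path the bonds change in one stage.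

B: That leaves the energy. How high is the climb to that structure?

A: What follows is electronic energy at M06-2X/def2-TZVP on geometries from B3LYP-D3(BJ)/def2-SVP in the gas phase wherever nothing else is named, with each barrier counted from the minimum at the reactant end of the path. The step as a whole carries an 8.7 kcal/mol reaction energy in electronic energy between the minima at the two ends of the path at M06-2X/def2-TZVP//B3LYP-D3(BJ)/def2-SVP in the gas phase. For the climb itself the calculation arrives at a barrier of 34.0 kcal/mol in electronic energy above the minimum at the reactant end of the path at M06-2X/def2-TZVP//B3LYP-D3(BJ)/def2-SVP in the gas phase. The blind forecast of 27.0 kcal/mol for the barrier in electronic energy above the minimum at the reactant end of the path at M06-2X/def2-TZVP//B3LYP-D3(BJ)/def2-SVP in the gas phase was 7.0 kcal/mol too low.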